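`[F:7][C:4][F:1].CC(C)CC(C)(C)[C:5]#[CH:3]`

The bonds to make are C4-C3 and C4-C5, with none to break, in this reaction: `[F:7][C:4][F:1].CC(C)CC(C)(C)[C:5]#[CH:3]>>CC(C)CC(C)(C)[C:5]1=[CH:3][C@:4]1([F:7])[F:1]`.

The step drawn here, read from left to right, is an addition of a singlet carbene to an alkyne (a cyclopropene forms).

C4 is the carbene carbon and carries the two fluorines, F7 and F1. C3 is the end of the alkyne and keeps its hydrogen. C5 is the inner alkyne carbon, tied to a carbon that bears two methyl groups and a branched chain. C3-C5 is drawn triple on the left and double on the right. In the product, C3, C4 and C5 make a three-membered ring, and both fluorines stay on C4. The side chain is drawn the same on both sides.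

Anyone planning around this step wants a height for the barrier, and wants to know how much that height depends on the level used. The saddle point and the minima on both sides were optimised at B3LYP-D3(BJ)/def2-SVP. The energies at B3LYP/6-31G(d) and ωB97X-D/6-311+G(d,p) are single points on those optimised structures. How far does the barrier shift on going to the first of these two levels? How far on going to the second? And what are the barriers themselves?

The setting, unless another is named: electronic energy, B3LYP-D3(BJ)/def2-SVP, the gas phase, with a barrier measured from the separated molecules.

Taking the levels in that order, from B3LYP-D3(BJ)/def2-SVP to B3LYP/6-31G(d)//B3LYP-D3(BJ)/def2-SVP the barrier, counted from the separated molecules, rises by 3.3 kcal/mol; both barriers are in electronic energy in the gas phase. For the other single-point level, from B3LYP-D3(BJ)/def2-SVP to ωB97X-D/6-311+G(d,p)//B3LYP-D3(BJ)/def2-SVP the barrier, counted from the separated molecules, rises by 5.3 kcal/mol; both barriers are in electronic energy in the gas phase.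

Now for the heights themselves. With the saddle point and the minima on both sides kept as optimised at B3LYP-D3(BJ)/def2-SVP, the barrier in electronic energy above the separated molecules in the gas phase comes to 3.6 kcal/mol at B3LYP-D3(BJ)/def2-SVP, 6.9 kcal/mol at B3LYP/6-31G(d) and 8.9 kcal/mol at ωB97X-D/6-311+G(d,p).

A chemist also wants to see the product side set against the starting side, and that number has its own spread of levels. The calculation has a -59.7 kcal/mol reaction energy in electronic energy between the separate, relaxed molecules of the two sides at B3LYP-D3(BJ)/def2-SVP in the gas phase for this step. Next to it stands a -53.1 kcal/mol reaction energy in electronic energy between the separate, relaxed molecules of the two sides at B3LYP/6-31G(d)//B3LYP-D3(BJ)/def2-SVP in the gas phase. The remaining entry is a -56.4 kcal/mol reaction energy in electronic energy between the separate, relaxed molecules of the two sides at ωB97X-D/6-311+G(d,p)//B3LYP-D3(BJ)/def2-SVP in the gas phase.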